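In `COC(OC)/[CH:7]=[S+:1]/[O-:3].FC(F)(F)[C:8]#[CH:4]>>COC(OC)[C@H:7]1[S:1][O:3][CH:4]=[C:8]1C(F)(F)F`, C7 bears the dimethoxymethyl group and a hydrogen and is doubly bonded to S1, and S1 carries O3, with a formal positive charge on sulfur and a formal negative charge on oxygen. The alkyne has the trifluoromethyl group on C8 and a hydrogen on C4. The step drawn here, read from left to right, is a 1,3-dipolar cycloaddition of a sulfine (a thiocarbonyl oxide) to an alkyne. Two bonds must form, C7-C8 and O3-C4, and the product holds a ring of five atoms: C7, S1, O3, C4 and C8. C7-S1 drops to a single bond, and C8-C4 drops to a double bond.

The forecaster reasoned that an alkyne should be a poorer partner than an alkene because its two new bonds must form at a linear carbon pair that bends only in the transition state. The forecaster judged the sulfine a fairly stabilized dipole. Both points should raise the barrier. The trifluoromethyl group was expected to reduce it somewhat by pulling electron density out of the alkyne. For the reaction energy, the forecaster reasoned that two pi bonds would be traded for two new single bonds. The carbon-sulfur pi bond was thought to be rather weak. The quenching of the dipolar charge separation should add to the gain. The weak sulfur-oxygen bond of the ring should trim that gain, but the net should still be strongly downhill.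

What follows is electronic energy at ωB97M-V/def2-TZVP on geometries from B3LYP-D3(BJ)/def2-SVP in the gas phase wherever nothing else is named, with each barrier counted from the separated molecules. The calculation gives a 17.4 kcal/mol barrier in electronic energy above the separated molecules at ωB97M-V/def2-TZVP//B3LYP-D3(BJ)/def2-SVP in the gas phase. As to that barrier, the blind forecast of 16.0 kcal/mol for the barrier in electronic energy above the separated molecules at ωB97M-V/def2-TZVP//B3LYP-D3(BJ)/def2-SVP in the gas phase was 1.4 kcal/mol too low, which counts as a hit. The next kind of energy brings an 18.4 kcal/mol barrier in electronic energy with zero-point energy above the separated molecules at ωB97M-V/def2-TZVP//B3LYP-D3(BJ)/def2-SVP in the gas phase. The enthalpy of activation is the heat taken up at constant pressure in passing from the separated molecules to the transition state, thermal motion included. For this quantity the step has an 18.0 kcal/mol barrier in enthalpy above the separated molecules at ωB97M-V/def2-TZVP//B3LYP-D3(BJ)/def2-SVP in the gas phase. The harmonic treatment of free energy brings a 31.0 kcal/mol barrier in free energy (harmonic, 1 atm) above the separated molecules at ωB97M-V/def2-TZVP//B3LYP-D3(BJ)/def2-SVP in the gas phase. Treating the low modes after Grimme leads to a 31.9 kcal/mol barrier in free energy (low modes after Grimme, 1 atm) above the separated molecules at ωB97M-V/def2-TZVP//B3LYP-D3(BJ)/def2-SVP in the gas phase. A change of standard state brings a 29.1 kcal/mol barrier in free energy (harmonic, 1 M) above the separated molecules at ωB97M-V/def2-TZVP//B3LYP-D3(BJ)/def2-SVP in the gas phase. The same change with the Grimme treatment brings a 30.0 kcal/mol barrier in free energy (low modes after Grimme, 1 M) above the separated molecules at ωB97M-V/def2-TZVP//B3LYP-D3(BJ)/def2-SVP in the gas phase.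

The path ends with a -57.2 kcal/mol reaction energy in electronic energy between the minima at the two ends of the path at ωB97M-V/def2-TZVP//B3LYP-D3(BJ)/def2-SVP in the gas phase. The geometry method gives a -68.5 kcal/mol reaction energy in electronic energy between the minima at the two ends of the path at B3LYP-D3(BJ)/def2-SVP in the gas phase. The separated species show a -62.9 kcal/mol reaction energy in electronic energy between the separate, relaxed molecules of the two sides at ωB97M-V/def2-TZVP//B3LYP-D3(BJ)/def2-SVP in the gas phase. The blind forecast of -42.0 kcal/mol for the reaction energy in electronic energy between the separate, relaxed molecules of the two sides at ωB97M-V/def2-TZVP//B3LYP-D3(BJ)/def2-SVP in the gas phase was 20.9 kcal/mol too high.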